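`C[N:1]([C:5](c1cccc(Cl)c1)=[O:9])[SiH:3](C)C`

Two bonds have to be dealt with, Si3-O9 to make and Si3-N1 to break, in `C[N:1]([C:5](c1cccc(Cl)c1)=[O:9])[SiH:3](C)C>>C/[N:1]=[C:5](\c1cccc(Cl)c1)[O:9][SiH:3](C)C`. The step drawn here, read from left to right, is a 1,3-shift of a silyl group from nitrogen to oxygen. The starting material is an amide whose nitrogen carries a silyl group. N1 holds three neighbours: a methyl group, the carbonyl carbon C5 and the silicon Si3. C5 holds O9 by a double bond and, as its third neighbour, an aromatic ring: a six-membered carbon ring with one chlorine at a position meta to C5. Si3 holds one hydrogen and two methyl groups beside N1. In the reactant, Si3 and O9 have no bond between them; they are the two ends of the chain Si3, N1, C5, O9. Those four atoms are the whole of the reacting set. The methyl group on N1, the aromatic ring on C5 and the hydrogen and methyl groups on Si3 have no bond that changes. The product is a silyl imidate. Si3-O9 is its new bond, and O9 now bears C5 and the silyl group. Si3-N1 is lost, N1-C5 rises to a double bond and C5-O9 drops to a single bond, which leaves N1 bearing C5 and its methyl group. As drawn, that methyl group and the aromatic ring on C5 stand on the same side of the N1-C5 double bond. Barriers from the reactant at its lowest located minimum, in electronic energy, in the gas phase, on geometries optimised at B3LYP-D3(BJ)/def2-SVP. At B3LYP/def2-SVP this step's barrier is 13.6 kcal/mol, at B3LYP-D3(BJ)/def2-SVP 14.4 kcal/mol: a move by +0.8 kcal/mol. Over 92 steps of the class, computed alike, that change has a median of +1.0 kcal/mol; its middle eight tenths run from +0.5 kcal/mol to +1.4 kcal/mol: this step lies inside that span. The barrier at B3LYP/def2-SVP with the class's median added came within 0.5 kcal/mol of the barrier at B3LYP-D3(BJ)/def2-SVP in eight of ten or more of these steps: allow for as much on a next step of the class. For this step the sum is 14.6 kcal/mol and the barrier at B3LYP-D3(BJ)/def2-SVP 14.4 kcal/mol: 0.2 kcal/mol apart, within the allowance; without the median added the miss is 0.8 kcal/mol; this step is itself among the 92 steps counted.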